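The forecaster had the drawn structures, the list of bonds that change, the level and the medium in front of it, and it had no number from the calculation. We put the same drawing on the board: `N#Cc1ccc([C:6]2=[CH:9][CH:2]=[CH:4][C@@H:7]2[SiH3:1])cc1>>N#Cc1ccc([C@@:6]2([SiH3:1])[CH:9]=[CH:2][CH:4]=[CH:7]2)cc1`. The step drawn here, read from left to right, is a [1,5]-sigmatropic shift of a silyl group around a cyclopentadiene ring.

Let us read the drawing slowly before anybody reasons about it. Each side carries a ring of five carbons. On the left, C7 is the ring carbon with four single bonds, and it bears the silyl group and a hydrogen. Its neighbour C6 bears the cyanophenyl group and is doubly bonded to C9. C9 is joined to C2, C2 is doubly bonded to C4, and C4 is joined back to C7. On the right, C6 bears both the silyl group and the aryl ring, and the double bonds stand at C9-C2 and C7-C4. So Si1-C6 forms and Si1-C7 breaks. C7-C4 and C9-C2 each rise to a double bond, while C6-C9 and C2-C4 each drop to a single bond.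

Now the forecaster's reasoning. The forecaster reasoned that silicon should bridge C7 and C6 in a three-centre arrangement because it has low-lying empty orbitals and a long polarisable bond to carbon. The transition state would then have silicon bound about equally to both carbons. Next the forecaster reasoned that the aryl group would lose its conjugation with the diene on reaching a quaternary carbon. That loss should make the step somewhat uphill and should lean the transition state toward the product side. The aryl group on C6 should in turn stretch the forming contact to that carbon. The forecaster concluded that the two effects would largely cancel, which would leave a central transition state with both silicon-carbon distances alike. For the barrier the forecaster judged that the uphill step and the penalty at the quaternary carbon should add to the climb.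

Now we open the calculation, and we begin at the saddle point of the path. The optimised transition state has a single imaginary frequency of 331i cm-1, and the path runs in one stage. How long are the two silicon contacts there? We follow silicon from one carbon to the other. Silicon starts on C7 with an Si1-C7 distance of 1.93 Å at the reactant end of the path, and the transition state has an Si1-C7 distance of 2.19 Å at the transition state. The forecast of 2.26 Å for Si1-C7 was 0.07 Å too long, which counts as a hit. Silicon ends on C6 with an Si1-C6 distance of 1.95 Å at the product end of the path, and the transition state has an Si1-C6 distance of 2.17 Å at the transition state. The forecast of 2.30 Å for Si1-C6 was 0.13 Å too long, which counts as a hit.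

What about the bonds themselves? Here bond orders are Wiberg bond orders in the IAO basis and charges are IAO charges, at B3LYP-D3(BJ)/def2-SVP. The two silicon contacts carry a bond order of 0.41 for Si1-C6 at the transition state and a bond order of 0.40 for Si1-C7. The ring bonds that end up double carry a bond order of 1.37 for C7-C4 and a bond order of 1.48 for C9-C2. The ring bonds that end up single carry a bond order of 1.27 for C6-C9 and a bond order of 1.41 for C2-C4. We look at the motion across the saddle point as well. Si1-C6 makes up 48% of the stretching of the two forming and breaking bonds in the imaginary mode, and Si1-C7 makes up 52% of the stretching of the two forming and breaking bonds in the imaginary mode. Where does that place the transition state on the path? The two forming and breaking bonds have made 54% of their change in bond order on average at the transition state. The blind forecast that the transition state would be central holds: the transition state is central.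

We can also watch the charges on the three atoms at the centre of the step. Silicon carries 0.65 e on Si1 at the reactant end of the path and 0.69 e on Si1 at the transition state. The carbon it leaves, C7, has -0.36 e on C7 at the reactant end of the path and -0.24 e on C7 at the transition state. The carbon it reaches, C6, has -0.02 e on C6 at the reactant end of the path and -0.10 e on C6 at the transition state.

That leaves the energies, and we fix the convention on the board before the first one. The level is ωB97M-V/def2-TZVP//B3LYP-D3(BJ)/def2-SVP in the gas phase and the energies are given in free energy (low modes after Grimme, 1 M), unless something else is named; a barrier is counted from the minimum at the reactant end of the path. The step as drawn comes with a 5.4 kcal/mol reaction energy in free energy (low modes after Grimme, 1 M) between the minima at the two ends of the path at ωB97M-V/def2-TZVP//B3LYP-D3(BJ)/def2-SVP in the gas phase. Now the climb itself, how high is it? Keeping the structures of the saddle point and of the minima on both sides as B3LYP-D3(BJ)/def2-SVP gave them, the barrier in free energy (low modes after Grimme, 1 M) above the minimum at the reactant end of the path in the gas phase is 17.5 kcal/mol at B3LYP-D3(BJ)/def2-SVP, 15.2 kcal/mol at M06-2X/6-31G(d), 15.0 kcal/mol at PBE0-D3(BJ)/def2-SVP, 16.3 kcal/mol at ωB97X-D/def2-TZVP and 14.8 kcal/mol at ωB97M-V/def2-TZVP. The blind forecast of 17.0 kcal/mol for the barrier in free energy (low modes after Grimme, 1 M) above the minimum at the reactant end of the path at ωB97M-V/def2-TZVP//B3LYP-D3(BJ)/def2-SVP in the gas phase was 2.2 kcal/mol too high.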